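What the forecaster could see were the drawn structures and the bonds marked as changing: `CC(C)n1nccc1-c1ncccc1COc1c([c:8](cnc1)[O-:2])C=O.[CH3:4][Cl:9]>>n1n(c(cc1)-c1c(COc2cnc[c:8]([O:2][CH3:4])c2C=O)cccn1)C(C)C.[Cl-:9]`. What it could not see was any computed energy, length, bond order or charge. The step is an SN2 attack on an alkyl halide by an aryloxide. The substrate carries its formal negative charge on O2, which is bonded to the ring carbon C8, and a formyl group stands on the neighbouring ring carbon. The chloromethane brings C4 bonded to Cl9. Between the two sides of the drawing, O2-C4 forms and C4-Cl9 breaks.

The forecaster pictured a backside attack of O2 at C4, with chloride leaving in one concerted step. The forecaster reasoned that the charge on O2 would spread into the pyridine ring and above all into the formyl group. The forecaster concluded that the anion should be a poor nucleophile and close to chloride in basicity. It reasoned that the step should then be roughly thermoneutral between the bound partners. The barrier should resemble or slightly exceed that of a near-identity displacement, and it should also pay for putting charge back onto O2. The forecaster argued that the partners should be fairly well bound, and that this binding would add to the barrier. A roughly central transition state should come from such a step. The forecaster expected C4-Cl9 to be stretched at that point and O2-C4 to be long compared with the final ether bond.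

The origin of coordinates and energies is OrbMol v2, which is a neural network potential. For the energies, gas-phase electronic energy is meant, counted from the two partners' complex, where nothing else is named. The calculation assigns this step a barrier that comes to 19.4 kcal/mol. The blind forecast of 23.0 kcal/mol for the barrier came out 3.6 kcal/mol too high. The barrier rests on one starting conformer.

Next come the bonds and the partners. Charges and Wiberg bond orders are those of GFN2-xTB. The computed saddle point has an O2-C4 bond order of 0.43 at the transition state beside a C4-Cl9 bond order of 0.45. With these stands a C8-O2 bond order of 1.36. On the two partners, the substrate has given up charge at the transition state, and the chloromethane has taken up charge at the transition state.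

The lengths remain, and the carbon-chlorine bond comes here before the oxygen side. The optimised structures have a C4-Cl9 length of 1.80 Å at the reactant end of the path and a C4-Cl9 distance of 2.30 Å in the transition structure. The guess of 2.18 Å for C4-Cl9 ended up 0.12 Å too short. On the oxygen side, the computed structures have O2-C4 measuring 1.44 Å in the path's last minimum and an O2-C4 distance of 1.92 Å in the transition state. The forecast of 1.95 Å for O2-C4 came out 0.03 Å too long. The potential stands in for ωB97M-V/def2-TZVPD.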